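Who sits where in `C[Si](C)(C)[C@:3]12[CH:8]=[CH:5][C@H:2]([O:6][C:11]1=O)[CH:10]=[C:1]2C(F)F>>C[Si](C)(C)[c:3]1[cH:8][cH:5][cH:2][cH:10][c:1]1C(F)F.O=[C:11]=[O:6]`: C3 carries a trimethylsilyl group, its neighbour C1 carries a difluoromethyl group, C11 is the lactone carbonyl carbon bonded to C3, and C2 carries a hydrogen and the lactone oxygen O6. As drawn, from left to right, this step is a retro-Diels-Alder loss of carbon dioxide from the bicyclic adduct of a 2-pyrone and an alkyne.

Note to self, get the skeleton straight. The reactant is one bicyclic molecule with bridgeheads C3 and C2, joined by three bridges of two atoms each. One bridge is C8-C5, a double bond as drawn, with a hydrogen on each carbon. The second is C1-C10, also a double bond as drawn, with the difluoromethyl group on C1 and a hydrogen on C10. The third is the lactone bridge, C11 and O6. The two carbon bridges and the two bridgeheads make a six-membered carbon ring, with its two double bonds set apart by C3 and C2. C3 has no hydrogen: its four bonds go to silicon, C8, C1 and C11. Both bridgeheads are stereocentres as drawn.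

Now the changes. One molecule goes in and two come out. Two bonds break, C3-C11 and C2-O6, and these are the two links that hold the lactone bridge to the bridgeheads. No bond forms between atoms that were unbonded in the reactant. O6-C11 rises to a double bond, C11 keeps its carbonyl oxygen, and the departing bridge is carbon dioxide. In the carbon ring, C3-C8, C3-C1, C5-C2 and C2-C10 are single as drawn in the adduct, and each gains double-bond character. The drawn double bonds C8-C5 and C1-C10 become bonds of the same new ring. The bonds inside the trimethylsilyl and difluoromethyl groups are untouched, and so are their links to C3 and C1.

What is new in the other product is the benzene ring: C3 bears the trimethylsilyl group, C1 the difluoromethyl group, and C8, C5, C2 and C10 one hydrogen each.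

Counted from the reactant at its lowest located minimum; in this class one molecule passes through the saddle point; all at B3LYP-D3(BJ)/def2-SVP, geometries and harmonic frequencies too, as an ideal gas at 298.15 K and 1 atm. Added here are the changes in zero-point energy and thermal enthalpy and the entropy term, which is minus the temperature times the change in entropy. In electronic energy 13.6 kcal/mol, in free energy 12.2 kcal/mol: this reaction's correction comes to -1.4 kcal/mol. 163 reactions of the class are counted: their median correction is -1.9 kcal/mol, and four of five run from -2.2 kcal/mol to -1.5 kcal/mol; here it lies over that range. Taking 1.9 kcal/mol off the electronic barrier of each of these reactions gave the one in free energy to within 0.4 kcal/mol in at least four cases in five: the margin to keep. 13.6 kcal/mol less 1.9 kcal/mol leaves 11.7 kcal/mol; computed: 12.2 kcal/mol; the gap, 0.5 kcal/mol, lies outside the margin.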